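`C[Si](C)(C)CC[C@@:4]1([O:3]C)[N:9]=[N:2]1`

The bonds that have to break are C4-N9 and C4-N2 in `C[Si](C)(C)CC[C@@:4]1([O:3]C)[N:9]=[N:2]1>>C[Si](C)(C)CC[C:4][O:3]C.[N:9]#[N:2]`. As drawn, from left to right, this step is a loss of dinitrogen from a diazirine to a carbene. The reactant `C[O:3][C:4]1(CC[Si](C)(C)C)[N:9]=[N:2]1` is built on a three-membered ring of one carbon and two nitrogen atoms, with a double bond between the two nitrogens. C4 is the ring carbon, and it has four neighbours: N9, N2, O3 of the methoxy group, and the methylene end of a two-carbon chain. The other end of that chain is bonded to a silicon atom that carries three methyl groups. N9 and N2 make up one product, `N#N`, drawn with a triple bond between them. The other product is `C[O:3][C:4]CC[Si](C)(C)C`, in which C4 has two neighbours, O3 and the methylene carbon of the chain, and is drawn as a divalent carbon. All three species are drawn with no formal charge. The structures are the gas-phase ones throughout, and a solvent model is laid on them in single-point calculations; one level serves throughout, B3LYP-D3(BJ)/def2-SVP, and the energies are electronic; a barrier is counted from the reactant at its lowest located minimum. From a conductor-like polarizable continuum model of acetonitrile to the SMD (solvation model based on density) continuum model of acetonitrile this step's barrier goes from 27.8 kcal/mol to 27.7 kcal/mol, and the shift is -0.1 kcal/mol. Across the 105 steps counted in this class, this change of model moves the barrier by +0.6 kcal/mol in the median; +0.1 kcal/mol to +1.0 kcal/mol covers eight of ten steps; this step belongs to those counted and lies below that span. If a further step of this class is in question, the barrier in the conductor-like model of acetonitrile plus 0.6 kcal/mol serves as the estimate of the one in the SMD model of acetonitrile, plus or minus 0.5 kcal/mol, the span's greatest distance from the median; the margin is on the shift alone, not on how true either model is; more than half of the median shift is margin here (0.5 kcal/mol of 0.6 kcal/mol): the direction carries to a further step, the size much less so. With this step's own numbers the rule reads 27.8 kcal/mol plus 0.6 kcal/mol, or 28.4 kcal/mol, and the calculation in the SMD model of acetonitrile has 27.7 kcal/mol, so that 0.7 kcal/mol lies between the two, outside the margin; without the 0.6 kcal/mol of the rule the gap is 0.1 kcal/mol, the smaller of the two: here the 0.6 kcal/mol takes the estimate further off.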